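Which bonds have to be made and which broken in `Cl[C:3]([CH:4]=[CH2:7])=[CH2:6].N#C[C:8]#[C:5]C#N>>N#C[C:8]1=[C:5](C#N)[CH2:6][C:3](Cl)=[CH:4][CH2:7]1`?

As drawn, from left to right, this step is a Diels-Alder reaction with an alkyne as the dienophile.

Two bonds have to be made, C7-C8 and C6-C5, and each joins an end of the diene to a carbon of the alkyne. No bond has to be broken outright, and no atom leaves either molecule.

On the left stand two molecules. The diene is a chain of four carbons, C6, C3, C4 and C7, with the double bonds C3-C6 and C4-C7 joined by the single bond C4-C3. Chlorine sits on C3, one hydrogen on C4, and C6 and C7 are methylene ends. The alkyne is dicyanoacetylene: C8 and C5 are joined by a triple bond, and each of them carries a cyano group.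

On the right stands one molecule, a ring of six carbon atoms. In it, C6 stands between C5 and C3, and C7 between C8 and C4. C3-C6 drops to a single bond, C7-C4 drops to a single bond, and C4-C3 rises to a double bond. C8-C5, the triple bond of the alkyne, is a double bond in the ring.

Electronic energies in the gas phase are used throughout; the geometries come from B3LYP-D3(BJ)/def2-SVP and stay the same at both levels; each reaction energy is taken between the separate, relaxed molecules of the two sides. For this step the calculation gives a reaction energy of -67.3 kcal/mol at M06-2X/def2-TZVP and of -70.9 kcal/mol at ωB97M-V/def2-TZVP: the reaction energy shifts by -3.6 kcal/mol. For this class (121 counted steps), the median shift is -4.1 kcal/mol and eight of ten fall between -5.1 kcal/mol and -3.3 kcal/mol; this step is among those counted and lies inside that span. With a further step of this class in hand, the estimate of the reaction energy at ωB97M-V/def2-TZVP is the value at M06-2X/def2-TZVP less 4.1 kcal/mol; the margin is 1.0 kcal/mol (how far the span above reaches from its median); the margin tells how well the one level can stand in for the other in this class, not how accurate either is. Applied to this step, the rule turns -67.3 kcal/mol into -71.4 kcal/mol (less 4.1 kcal/mol), against -70.9 kcal/mol at ωB97M-V/def2-TZVP, 0.5 kcal/mol away, inside the margin.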